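`Brc1ccc([C@H:6]([CH:1]=[CH2:4])[O:3][C:2]#[N:8])cc1`

N8-C4 has to form and O3-C6 has to break: `Brc1ccc([C@H:6]([CH:1]=[CH2:4])[O:3][C:2]#[N:8])cc1>>Brc1ccc(/[CH:6]=[CH:1]\[CH2:4][N:8]=[C:2]=[O:3])cc1`. Look at the left side of that arrow. C6 carries the aryl ring with its bromine, a hydrogen, the vinyl group made of C1 and C4, and the oxygen O3. O3 is bonded on to C2, and C2 is joined to N8 by a triple bond, so the cyanate group is attached to C6 through its oxygen. Now the right side. What has become of that group? It is still a chain of the same three atoms, but now it is attached through nitrogen: N8 is bonded to C4, and O3 stands at the free end, doubly bonded to C2. The cyanate has become an isocyanate, and it has passed from one end of the allyl unit to the other.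

What else has to change for every atom to keep its proper valence? Walk along the chain. C2-O3 rises to a double bond. N8-C2 drops to a double bond. On the carbon side, C1-C4 drops to a single bond and C6-C1 rises to a double bond. C4 is now a methylene group. C6 is a stereocentre on the left, drawn with a set configuration; on the right it is an alkene carbon, and that stereocentre is gone. The new alkene is drawn cis, with the aryl ring and the C4 methylene on the same side.

Where do the two ends meet? In the transition state the reacting atoms form a ring of six atoms: C6, C1, C4, N8, C2 and O3. How high is that saddle point?

No structure was relaxed in a solvent: each number there rests on single points at the gas-phase geometries and is set against the gas phase; energies are electronic, at B3LYP-D3(BJ)/def2-SVP, the barrier counted from the minimum at the reactant end of the path; 0.5 kcal/mol or less counts as about the same. In the calculation, this step has a barrier of 10.4 kcal/mol in the gas phase. With the conductor-like model, acetonitrile lowers the barrier by 2.3 kcal/mol; toluene lowers it by 1.1 kcal/mol. With SMD, acetonitrile lowers the barrier by 2.7 kcal/mol; toluene lowers it by 1.5 kcal/mol. For each solvent the two continuum models, the conductor-like one and SMD, give barriers within 0.5 kcal/mol of each other. The charges are IAO charges. The labelled atoms are C6 with its aryl ring, the vinyl carbons C1 and C4, and O3, C2 and N8 of the cyanate group; at them N8-C4 forms, O3-C6 breaks, C2-O3 and C6-C1 rise to double bonds, N8-C2 drops to a double bond and C1-C4 drops to a single bond. Signs aside, the labelled atoms bear 0.15 e more charge at the transition state than at the reactant end of the path. Of every 100 steps computed alike whose labelled atoms bear over 0.10 e more charge, signs aside, at the transition state, acetonitrile in the conductor-like model lowers the barrier in 64, leaves it about the same in 20 and raises it in 16: this step is one of the 64 with the lower barrier; in SMD acetonitrile lowers this step's barrier.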